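Student: How high is the barrier when `[O:6]=[C:4](O)O` adds across the double bond of `N/[CH:3]=[CH:1]\O` to close a four-membered ring, and what does the transition state look like?

Tutor: Let us begin with somebody who saw only the structures and had to guess. The forecaster reasoned that a carbonyl group and an alkene should not join both new bonds evenly. It expected one bond to run on while the other waited, with charge separating between the two molecules. The forecaster argued that the amino group on C3 should make C1 the attacking carbon, and that C1 would strike C4 as the opening event. Positive charge was expected to gather on C3 next to the nitrogen, while negative charge would move onto O6. The forecaster pictured O6 then swinging in to close the ring. For the geometry, it guessed that the carbon-carbon contact would be the tighter of the two and that the oxygen-carbon contact would still be stretched. The forecaster thought that the alkene would have given up part of its double-bond character while the ring would remain open, so it expected a saddle point midway along the path. On the energy, the forecaster reasoned that charge separation without a medium should cost something, and that the four-membered product and the sacrificed carbonyl pi bond would add to the climb.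

Now the drawn structures and the names. To fix the names, partner A is `N/[CH:3]=[CH:1]\O`, which bears C1 and C3, and partner B is `[O:6]=[C:4](O)O`, which bears C4 and O6. Two new bonds are needed: C4-C1 forms and O6-C3 forms, and the four reacting atoms make up the ring.

What does the calculation give for the geometry? The saddle point shows C4-C1 at 1.64 Å and O6-C3 at 2.45 Å at the transition state. The finished ring has a C4-C1 distance of 1.55 Å at the product end of the path and an O6-C3 distance of 1.49 Å. A word on terms: by bond order is meant the Wiberg bond order in the IAO basis, by charge the IAO charge, at B3LYP-D3(BJ)/def2-SVP. On that scale, the bond order of O6-C3 at the transition state, 0.09, is smaller than that of C4-C1, 0.75. As for progress, C4-C1 has made 82% of its change in bond order at the transition state, while O6-C3 has made 11% of its change in bond order. Averaged, the two forming bonds have made 46% of their change in bond order on average. On the sequence, along the path C4-C1 changes before O6-C3, and along the path the bonds change in one stage. The calculation also finds that partner A has given up 0.60 e of charge at the transition state.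

Then the energies, and a convention comes with them: barriers are counted from the complex of the two partners; unless something else is named they are given in electronic energy, in the gas phase, at ωB97M-V/def2-TZVP//B3LYP-D3(BJ)/def2-SVP. The calculation gives a barrier of 37.3 kcal/mol in electronic energy above the complex of the two partners at ωB97M-V/def2-TZVP//B3LYP-D3(BJ)/def2-SVP in the gas phase. For the ring itself it gives a reaction energy of 13.0 kcal/mol in electronic energy between the minima at the two ends of the path at ωB97M-V/def2-TZVP//B3LYP-D3(BJ)/def2-SVP in the gas phase.

That leaves the guesses, one at a time. On the height of the climb, the blind forecast of 28.0 kcal/mol for the barrier in electronic energy above the complex of the two partners at ωB97M-V/def2-TZVP//B3LYP-D3(BJ)/def2-SVP in the gas phase came out 9.3 kcal/mol too low. On the carbon-carbon contact, the blind forecast of 1.95 Å for C4-C1 at the transition state came out 0.31 Å too long. On the oxygen-carbon contact, the forecast of 2.30 Å for O6-C3 came out 0.15 Å too short, which counts as a hit. On the place of the saddle point along the path, the blind forecast that the transition state would be central holds: the saddle point is central.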